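How high is the barrier for `n1c(ccc(c1)CN(C)Cc1ccccn1)C[N:6](C)Cc1ncccc1.Fc1ccc([CH2:1][Br:7])cc1>>CN(Cc1ccc(C[N@+:6](C)(Cc2ccccn2)[CH2:1]c2ccc(F)cc2)nc1)Cc1ccccn1.[Br-:7]`, and how long are N6-C1 and C1-Br7 at the transition state?

The forecaster's first thought was that N6 would attack C1 from the back and push bromide out. The step is a substitution of halide by a tertiary amine.

Let us read the drawing before going further. In the substrate, N6 bears a methyl group and two methylene arms, and each arm ends in a pyridine ring. C1 is the methylene carbon of the fluorobenzyl bromide and carries Br7. In the products, N6 has four carbon substituents and a formal positive charge, and Br7 is a bromide anion. So N6-C1 forms and C1-Br7 breaks.

The forecaster expected the separation of charge between the new cation and the bromide to be costly. It reasoned that bromide would leave readily. It also reasoned that the ring at C1 would ease the barrier by supporting a nearly planar carbon at the transition state. The para fluorine should have only a small net effect. The forecaster thought the amine a reasonably good nucleophile. Its two arms should draw on it mildly, and their size should cost some energy and keep the forming bond long. The forecaster concluded that these pulls would balance into one estimate of the barrier. It expected C1-Br7 to be well stretched at the transition state. It also expected N6-C1 to stay clearly longer than in the product.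

With the forecast in hand, we can turn to the calculation. Both geometries and energies stem from OrbMol v2, which is a neural network potential. Gas-phase electronic energy is meant, counted from the complex of the two partners, unless noted.

Your first question was the height. The step faces a barrier of 27.5 kcal/mol. The blind forecast of 17.0 kcal/mol for the barrier turned out 10.5 kcal/mol too low. The barrier comes from one initial conformer.

Now look at the transition state itself. Bond orders (Wiberg) and charges are from GFN2-xTB. That structure carries an N6-C1 bond order of 0.34 at the saddle point, beside a C1-Br7 bond order of 0.43. The substrate has given up charge at the transition state, and the fluorobenzyl bromide has taken up charge at the saddle point. The three atoms at the reacting carbon form an angle too, with N6-C1-Br7 at 159° in the transition state.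

Then come the lengths you asked about, one bond at a time. The product has N6-C1 measuring 1.53 Å at the end of the path, and the saddle point shows an N6-C1 distance of 2.03 Å at the transition state. The forecast of 2.12 Å for N6-C1 proved 0.09 Å too long.

The other bond appears on the reactant side with C1-Br7 at 1.97 Å at the reactant end of the path, and the saddle point shows C1-Br7 at 2.63 Å in the transition structure. The guess of 2.52 Å for C1-Br7 proved 0.11 Å too short. The potential was built to copy ωB97M-V in def2-TZVPD.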